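The bonds to be made and broken, named by their atoms, are read from this drawing: `COC(=O)[C:8](/[CH:5]=[N:1]/c1ccccc1Cl)=[N+:7]=[N-:3]>>COC(=O)[c:8]1[cH:5][n:1](-c2ccccc2Cl)[n:3][n:7]1`. As drawn, from left to right, this step is a ring closure of an alpha-diazoimine to a 1,2,3-triazole. N1-N3 is the new bond, and it is the one bond that has to be made. None has to be broken: every pair of atoms bonded on the left is still bonded on the right, and what differs between those pairs is how many bonds are drawn. The two sides are isomers, with the same atoms on each. The reactant is an open chain holding a diazo group and an imine. N3 is the end atom of the diazo group and has a formal negative charge; N7, the atom next to it, has a formal positive charge. The imine has its carbon, C5, bonded to the diazo carbon, C8, and its nitrogen, N1, double bonded to C5. C5 carries one hydrogen. N1 carries a phenyl ring with a chlorine on the ortho carbon. C8 carries a methyl ester group. N1 and N3 are the two ends of the chain, and the new bond joins those ends. The product, the triazole, has a five-membered ring of three nitrogens in a row and two carbons. Written with alternating single and double bonds, that ring has N1-C5 and N7-C8 each drop to a single bond and C5-C8 rise to a double bond. The formal charges of the reactant are gone from the product as drawn. The class is one in which one molecule becomes another; geometries, harmonic frequencies and energies are all computed at B3LYP-D3(BJ)/def2-SVP in the gas phase; a reaction energy here is the product side's energy less the reactant side's, taken between the reactant and the product, each at its lowest located minimum; free energies are for ideal gases at 298.15 K, each species at 1 atm. For this step the calculation gives a reaction energy of -12.5 kcal/mol in electronic energy and of -9.4 kcal/mol in free energy: its correction is +3.1 kcal/mol. This correction is made of +1.0 kcal/mol in zero-point energy and thermal enthalpy and +2.1 kcal/mol in the entropy term. Class aside, over 14,077 computed steps in which one molecule becomes another, none larger than 26 non-hydrogen atoms, the median of the corrections is 0.0 kcal/mol and four in five fall between -1.7 kcal/mol and +2.8 kcal/mol; where no class is known, nothing is added to the electronic reaction energy; keep a margin of 2.8 kcal/mol. In this class by itself 92 steps are counted: a median correction of +3.1 kcal/mol, with four in five from +2.3 kcal/mol to +3.7 kcal/mol; the step told here stands inside that range. On a further step of the class the estimate of the reaction energy in free energy is its electronic reaction energy plus 3.1 kcal/mol, give or take 0.8 kcal/mol (how far that range reaches from its median); neither margin says how accurate a reaction energy is at this level: each measures the spread of the correction. Here the rule by the count of molecules leaves -12.5 kcal/mol as it stands, and the calculation gives -9.4 kcal/mol: a gap of 3.1 kcal/mol, outside that rule's margin of 2.8 kcal/mol. With the class's median, -12.5 kcal/mol plus 3.1 kcal/mol, the estimate for this step, -9.4 kcal/mol, meets the computed value to the tenth; on this step the class's rule is the closer of the two.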